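`[OH:6][CH:5]=[CH2:2].CC(C)=[C:1]=[CH2:9]`

Six atoms make up the ring in which the bonds change at the saddle point: C1, C2, C5, O6, H6 and C9. The two molecules that supply them are the enol `[OH:6][CH:5]=[CH2:2]` and the allene `CC(C)=[C:1]=[CH2:9]`. The enol brings C2, C5, O6 and the hydroxyl hydrogen H6; the allene brings its middle carbon C1 and its methylene end C9. In the drawn structures two bonds form and one breaks. C1-C2 is the new bond between the two carbon skeletons. C9-H6 forms, which turns the methylene end into a methyl group. O6-H6 breaks. Around these, C5-O6 rises to a double bond, C5-C2 drops to a single bond, and C9-C1 drops to a single bond. The product is the aldehyde `CC(C)=[C:1]([CH3:9])[CH2:2][CH:5]=[O:6]`, in which the double bond between C1 and the carbon bearing two methyl groups remains as drawn in the allene.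

The case is of interest here for one narrow point. The saddle point and the minima on both sides were optimised at B3LYP-D3(BJ)/def2-SVP in the gas phase, and every other level was then applied as a single point to those same structures. How high is the barrier at the geometry's own level? What does each of the other levels give for it? By how much does each differ from the geometry's own level, and what part belongs to the dispersion term? On conventions, what follows is electronic energy at B3LYP-D3(BJ)/def2-SVP in the gas phase wherever nothing else is named, with each barrier counted from the separated molecules.

For this hydrogen transfer with carbon-carbon bond formation, the barrier in electronic energy above the separated molecules in the gas phase, always with the saddle point and the minima on both sides as optimised at B3LYP-D3(BJ)/def2-SVP, comes to 18.9 kcal/mol at B3LYP-D3(BJ)/def2-SVP, 25.8 kcal/mol at B3LYP/def2-SVP, 25.4 kcal/mol at M06-2X/def2-TZVP and 26.0 kcal/mol at ωB97M-V/def2-TZVP.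

The differences against the geometry's own level can now be taken in the same order. As for the dispersion correction, at B3LYP-D3(BJ)/def2-SVP, in electronic energy, the D3(BJ) dispersion term lowers the barrier, counted from the separated molecules, by 6.9 kcal/mol. For the next level, going from B3LYP-D3(BJ)/def2-SVP to M06-2X/def2-TZVP//B3LYP-D3(BJ)/def2-SVP, in electronic energy in the gas phase, raises the barrier, counted from the separated molecules, by 6.5 kcal/mol. Finally, going from B3LYP-D3(BJ)/def2-SVP to ωB97M-V/def2-TZVP//B3LYP-D3(BJ)/def2-SVP, in electronic energy in the gas phase, raises the barrier, counted from the separated molecules, by 7.2 kcal/mol.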